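Question: how high is the barrier for the addition of `CC[C:5]#[N+:6][O-:3]` to `[CH2:4]=[C:8](Br)C(=O)OC`, and what does that phrase mean? In the first partner C5 bears an ethyl group and is joined to N6, which carries the formally negative O3. In the second partner C8 bears a bromine atom and a methyl ester group, while C4 is an unsubstituted methylene end. C5-C8 forms and O3-C4 forms, so a ring closes, and the product is `CCC1=NOC[C@]1(Br)C(=O)OC`. The reacting atoms make a ring of five atoms at the transition state, with the ester carbonyl group s-cis to the reacting C4-C8 double bond.

The forecaster reasoned that the dipole should be very reactive and that the ester should bring the climb below that of a plain terminal alkene. It reasoned that the quaternary centre made at C8 would keep the climb from becoming very small. For the reaction energy the forecaster argued that two pi bonds would be traded for two sigma bonds, and it thought that the fully substituted carbon would trim the release somewhat.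

For every energy that comes next, the level is ωB97M-V/def2-TZVP//B3LYP-D3(BJ)/def2-SVP in the gas phase and the energies are given in electronic energy, unless something else is named; a barrier is counted from the separated molecules. The saddle point gives a 10.6 kcal/mol barrier in electronic energy above the separated molecules at ωB97M-V/def2-TZVP//B3LYP-D3(BJ)/def2-SVP in the gas phase. On this climb, the blind forecast of 11.0 kcal/mol for the barrier in electronic energy above the separated molecules at ωB97M-V/def2-TZVP//B3LYP-D3(BJ)/def2-SVP in the gas phase was 0.4 kcal/mol too high, which counts as a hit. The products lie at a reaction energy in electronic energy between the separate, relaxed molecules of the two sides at ωB97M-V/def2-TZVP//B3LYP-D3(BJ)/def2-SVP in the gas phase that comes to -47.0 kcal/mol. The blind forecast of -42.0 kcal/mol for the reaction energy in electronic energy between the separate, relaxed molecules of the two sides at ωB97M-V/def2-TZVP//B3LYP-D3(BJ)/def2-SVP in the gas phase was 5.0 kcal/mol too high.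

Now the kind of energy. With vibrations included, going from electronic energy to electronic energy with zero-point energy at B3LYP-D3(BJ)/def2-SVP in the gas phase moves the barrier, counted from the separated molecules, by 0.8 kcal/mol, which counts as about the same. One kind further, going from electronic energy to enthalpy at B3LYP-D3(BJ)/def2-SVP in the gas phase moves the barrier, counted from the separated molecules, by 0.3 kcal/mol, which counts as about the same. The free energy of activation is the difference in free energy between the transition state and the chosen starting point, and it is the quantity that enters a rate expression. For it the calculation finds a 23.9 kcal/mol barrier in free energy (harmonic, 1 atm) above the separated molecules at ωB97M-V/def2-TZVP//B3LYP-D3(BJ)/def2-SVP in the gas phase. Changing the standard state leads to a 22.0 kcal/mol barrier in free energy (harmonic, 1 M) above the separated molecules at ωB97M-V/def2-TZVP//B3LYP-D3(BJ)/def2-SVP in the gas phase. Treating the low modes after Grimme yields a 23.0 kcal/mol barrier in free energy (low modes after Grimme, 1 M) above the separated molecules at ωB97M-V/def2-TZVP//B3LYP-D3(BJ)/def2-SVP in the gas phase.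

Finally the starting point of the count. The two partners form a complex, and from it the same saddle point stands as a 16.4 kcal/mol barrier in electronic energy above the complex of the two partners at ωB97M-V/def2-TZVP//B3LYP-D3(BJ)/def2-SVP in the gas phase. In free energy this zero gives an 18.4 kcal/mol barrier in free energy (harmonic, 1 M) above the complex of the two partners at ωB97M-V/def2-TZVP//B3LYP-D3(BJ)/def2-SVP in the gas phase. At the level of the geometry, counted from the complex of the two partners the barrier in electronic energy at B3LYP-D3(BJ)/def2-SVP in the gas phase is 8.5 kcal/mol higher than counted from the separated molecules. Keep basis-set superposition in mind: with a double-zeta basis, partners that sit close use each other's basis functions, so the complex and the saddle point both come out a few kcal/mol too low relative to the separated molecules.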